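Take a look at the step as drawn: `c1(O)c2c3c(CCN(C)Cc3cn2-c2ccc(F)cc2)[c:6]c1OC[CH:3]=[CH2:7]>>[C@@H:3]1(COc2c(c3c4c(cn3-c3ccc(cc3)F)CN(C)CCc4[c:6]12)O)[CH2:7]`. Begin at C6. It is a carbon of the aromatic ring, and it carries the unpaired electron. What are its neighbours? On one side stands a ring carbon that holds the ether oxygen of the allyl group; on the other, a ring carbon that holds a methylene of the nitrogen-containing ring. Beyond the ether carbon you find a ring carbon with a hydroxyl group. Now read the allyl chain outward from the oxygen: a methylene, then C3 with one hydrogen, then C7, a terminal methylene double-bonded to C3. As drawn, the step is a five-membered ring closure by an aryl radical on an allyl group. Which bonds change? C3-C6 forms, and no bond breaks. C7-C3 drops to a single bond, and in the product the unpaired electron sits on C7, outside the new ring.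

So how long is the new bond at the saddle point, and how far has the double bond stretched there? The forming bond shows C3-C6 of length 2.34 Å in the transition structure, against C3-C6 at 1.53 Å at the path's end. For the other bond in question, you get C7-C3 at 1.32 Å at the path's reactant end, C7-C3 at 1.34 Å at the transition state and C7-C3 at 1.48 Å at the path's end.

How high does the barrier lie, and where does the step come out? Now the energies: barriers count from the starting minimum, in gas-phase free energy (1 atm, 298 K, low modes after Grimme). The origin of both energies and geometries is a neural network potential, OrbMol v2. The computation returns a barrier of 3.1 kcal/mol. The step as a whole comes with a -32.2 kcal/mol reaction energy between the minima at either end. A single starting conformer underlies the barrier. The potential was built to copy ωB97M-V with def2-TZVPD.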